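`CC[C:3]#[N+:8][CH2-:5].C1CO[CH:7]=[CH:1]C1`

Two bonds have to be made, C3-C7 and C5-C1, between the labelled atoms of this reaction: `CC[C:3]#[N+:8][CH2-:5].C1CO[CH:7]=[CH:1]C1>>CC[C:3]1=[N:8][CH2:5][C@H:1]2CCCO[C@@H:7]12`. As drawn, from left to right, this step is a 1,3-dipolar cycloaddition of a nitrile ylide to an alkene. The ylide is an open chain of three reacting atoms. C3 bears an ethyl group and stands in a triple bond to N8, which carries the formal positive charge; N8 is bonded to C5, a methylene end with the formal negative charge. The alkene partner is a six-membered ring holding one oxygen atom. C7 bears that ring oxygen and one hydrogen, and C1 bears one hydrogen and a ring methylene carbon. In the same step, C7-C1 drops to a single bond. The product carries a new five-membered ring of C3, N8, C5, C1 and C7, fused to the oxygen ring along C7-C1. In the new ring a carbon-nitrogen double bond joins C3 to N8, with no formal charge on either atom, and C7 and C1 are now stereocentres, each bearing its hydrogen. The two barriers told here count from the separated molecules; in this class two molecules meet at the saddle point; all at B3LYP-D3(BJ)/def2-SVP in the gas phase, the geometries and harmonic frequencies too. Zero-point energy is what a molecule's vibrations keep at absolute zero; a barrier takes in its change from starting point to saddle point. For this step the calculation gives 8.5 kcal/mol in electronic energy and 9.3 kcal/mol with zero-point energy: its correction is +0.8 kcal/mol. Four in five corrections among 250 counted steps of this class fall between +0.9 kcal/mol and +1.6 kcal/mol; the median is +1.2 kcal/mol; the step told here lies under that range. The rule to carry over: electronic barrier plus 1.2 kcal/mol gives the barrier with zero-point energy, within 0.4 kcal/mol for at least four in five counted steps. Checked on this step itself: 9.7 kcal/mol from the rule, 9.3 kcal/mol from the calculation, a distance of 0.4 kcal/mol, inside the margin; the margin is the greater distance from the median to an end of the range, so a step past the end nearer the median may still fall inside it.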